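`CC(=O)OC[C:7](C)(C)[C:1](=[O:6])[N-:8][Cl:2]`

Let us read the reactant together, class. What sits on C1? A double-bonded oxygen, O6, with N8 on one side and C7 on the other. And on N8? You see the negative charge and a chlorine, Cl2. C7 carries two methyl groups and a methylene group, and that methylene leads on to an ester group, so C7 has no hydrogen at all.

Now put the two sides next to each other: `CC(=O)OC[C:7](C)(C)[C:1](=[O:6])[N-:8][Cl:2]>>CC(=O)OC[C:7](C)(C)[N:8]=[C:1]=[O:6].[Cl-:2]`. As drawn, from left to right, this step is a Hofmann rearrangement of an N-haloamide anion to an isocyanate and a halide ion.

What can you count from the drawing? One bond forms and two break. C7-N8 forms, C7-C1 breaks, and N8-Cl2 breaks. C1-N8 rises to a double bond, and on the right you find N8, C1 and O6 in a row, joined by two double bonds, while Cl2 stands alone as an anion. C7 has changed its partner: it holds C1 on the left and N8 on the right. The ester group and the two methyl groups come through unchanged as drawn. The drawing stops there, and the path belongs to the calculation.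

You need two conventions for what comes next. Unless something else is named, barriers are counted from the minimum at the reactant end of the path and given in electronic energy, in a conductor-like polarizable continuum model of water, at B3LYP-D3(BJ)/ma-def2-SVP (with p functions on hydrogen); the geometries were optimised in that medium too. Also, by bond order is meant the Wiberg bond order in the IAO basis.

Put your eye on the three bonds around C7 and N8: C7-N8, C7-C1 and N8-Cl2. 2% into the stretch of the path in which the bonds change, the electronic energy at B3LYP-D3(BJ)/ma-def2-SVP (with p functions on hydrogen) in a conductor-like polarizable continuum model of water stands at 4.8 kcal/mol above the minimum at the reactant end of the path; C7-N8 is 2.39 Å long (bond order 0.03), C7-C1 is 1.61 Å long (0.85), N8-Cl2 is 1.99 Å long (0.83).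

Where does the transition state lie? The transition state comes at 33% of the stretch of the path in which the bonds change. How high is it? The calculation puts the climb at a barrier of 14.5 kcal/mol at B3LYP-D3(BJ)/ma-def2-SVP (with p functions on hydrogen) in a conductor-like polarizable continuum model of water, in electronic energy, above the minimum at the reactant end of the path. Beside that value stands a barrier of 22.3 kcal/mol at ωB97M-V/def2-TZVP//B3LYP-D3(BJ)/ma-def2-SVP (with p functions on hydrogen) in a conductor-like polarizable continuum model of water, in electronic energy, above the minimum at the reactant end of the path.

Which has come further at that point, N8-Cl2 or C7-N8? At the transition state, N8-Cl2 is further along than C7-N8. And N8-Cl2 against C7-C1? At the transition state, C7-C1 is less advanced than N8-Cl2.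

Do the bonds change together or one after the other? Along the path N8-Cl2 changes before C7-N8. Bond by bond, N8-Cl2 is half changed at 28% of the stretch of the path in which the bonds change; C7-C1 is half changed at 37% of that stretch; C7-N8 is half changed at 59% of that stretch. Along the path the bonds change in one stage.

Now turn back to C7-N8, C7-C1 and N8-Cl2, beyond the transition state. 51% into the stretch of the path in which the bonds change, the electronic energy at B3LYP-D3(BJ)/ma-def2-SVP (with p functions on hydrogen) in a conductor-like polarizable continuum model of water stands at 7.1 kcal/mol above the minimum at the reactant end of the path; C7-N8 is 2.07 Å long (bond order 0.41), C7-C1 is 2.02 Å long (0.25), N8-Cl2 is 2.61 Å long (0.07). At 51% of that stretch the path is not yet at its end: the energy there lies 56.2 kcal/mol above the minimum at the product end of the path. The step as a whole has a -49.1 kcal/mol reaction energy at B3LYP-D3(BJ)/ma-def2-SVP (with p functions on hydrogen) in a conductor-like polarizable continuum model of water, in electronic energy, between the minima at the two ends of the path. With the geometries unchanged, a better level, ωB97M-V/def2-TZVP, gives this step a reaction energy of -41.6 kcal/mol.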